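Read the drawing before anything else: `[nH]1c2c(ccc(c2)CN2CCN(C)CC2)nc1-c1ccc(C)c(c1)C#Cc1[cH:7][cH:8]c(NC(C)C)nn1.[CH3:2]>>c12c(ccc(c2)CN2CCN(C)CC2)nc(-c2cc(C#CC3=NN=C([C@H:8]([CH:7]3)[CH3:2])NC(C)C)c(cc2)C)[nH]1`. The six-membered ring holds two adjacent nitrogens. C8 and C7 are its two ring carbons with a hydrogen each. C8 sits next to the ring carbon with the isopropylamino group, and C7 sits next to the ring carbon with the alkynyl group. C2 is the carbon of the methyl radical. The new bond is C8-C2, and no bond breaks. C7-C8 falls to a single bond, and in the product C8 carries the methyl group and a hydrogen, with the radical centre on C7. What happens here is an attack of a small carbon radical on a carbon of a six-membered aromatic ring.

The forecaster reasoned from methyl adding to benzene, where the barrier should mostly pay for partial loss of ring stabilisation. The forecaster argued that a diazine ring less stabilised and poorer in electrons than benzene should lower the barrier a little. Although the alkynyl group sits meta to C8, on a ring carbon that the radical does not spread onto, the forecaster mistakenly reasoned that the radical at C7 should also spread into the triple bond and the aryl system, and so lower the barrier too. The forecaster thought the isopropylamino group should work against this, since it should push electron density toward C8. The forecaster reasoned that the methyl radical would gain nothing from that density and that the group's conjugation with the ring should be partly lost. The forecaster judged that these effects should roughly offset each other and leave the barrier near the benzene value. The forecaster also reasoned that an exothermic addition should leave the forming C8-C2 bond long at the transition state.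

Now the geometry. The saddle point has C8-C2 measuring 2.25 Å in the transition state and C7-C8 measuring 1.38 Å in the transition state. The guess of 2.31 Å for C8-C2 lay 0.06 Å too long. Beside that picture stands the reactant, with C7-C8 measuring 1.36 Å at the path's start. The product has C7-C8 measuring 1.49 Å at the path's product end and C8-C2 measuring 1.54 Å at the product end.

Now for the energies: the zero is the separated molecules, with gas-phase electronic energy. A neural network potential named OrbMol v2 produced both energies and geometries. The addition has a barrier of 7.3 kcal/mol. On the height of the step, the blind forecast of 7.5 kcal/mol for the barrier came out 0.2 kcal/mol too high. For the two sides of the drawing, the computation finds a reaction energy that comes to -23.8 kcal/mol between the isolated, relaxed molecules of both sides. The path was followed from a single initial conformer. The potential approximates ωB97M-V/def2-TZVPD. A correction fitted to DFT on like steps raised the energy of the separated reactants by four tenths of a kcal/mol.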